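Bonds to track in `[C@@H]1(Nc2c3ncnc(N)c3[n:6]cn2)O[C@@H]([C@@H](O)[C@H]1O)CO.[Br:7][CH2:5]C=C>>[C@H]1(Nc2c3c([n+:6](cn2)[CH2:5]C=C)c(ncn3)N)[C@@H]([C@H](O)[C@@H](CO)O1)O.[Br-:7]`: N6-C5 forms and C5-Br7 breaks. N6 is a ring nitrogen of the substrate, bare of hydrogen and flanked by two ring carbons. C5 is the methylene carbon of the allyl bromide and carries Br7. In the product N6 bears a formal positive charge and Br7 stands alone as bromide.

In kind, the step is a halide displacement at carbon by a pyridine-type nitrogen.

How high is the saddle point between these two sides? And which number gets to be called the barrier, once the kind of energy and the zero are open to choice?

Convention for these notes: values are gas-phase electronic energy, measured from the isolated molecules, where nothing else is named. The neural network potential OrbMol v2 supplied both geometries and energies.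

On that convention the step carries a 32.3 kcal/mol barrier above the isolated molecules, in electronic energy. The barrier belongs to a single initial conformer.

Next question: what does the kind of energy do to this number? The treatment of low modes after Grimme places each vibration's entropy between that of a harmonic oscillator and that of a free rotor, closer to the rotor the softer the vibration, and keeps zero-point energy and enthalpy harmonic. In free energy (low modes treated after Grimme, 1 atm and 298 K), the barrier counted from the separated molecules stands 14.1 kcal/mol higher than in electronic energy. The step then carries a 46.4 kcal/mol barrier above the isolated molecules, in free energy.

Now the zero. What does the same saddle point look like from the minimum that the substrate and the allyl bromide form as a pair? The computation finds a 39.3 kcal/mol barrier above the partners' complex, in electronic energy. Put side by side, counting from the complex of both partners instead of the isolated molecules puts 7.0 kcal/mol on the electronic barrier. Switching to free energy, the saddle point carries a 40.6 kcal/mol barrier above the two partners' complex, in free energy. The potential approximates ωB97M-V in def2-TZVPD.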